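The bonds to make in `[CH2:7]=[N+:4]=[N-:6].c1ccc(C[C:8]#[CH:9])nc1>>c1ccc(C[C:8]2=[CH:9][N:6]=[N:4][CH2:7]2)nc1` are C7-C8 and N6-C9. Neither of the old bonds breaks outright: C7-N4 drops to a single bond, and C8-C9, a triple bond in the alkyne, is a double bond in the product.

As a synthetic chemist, I look at the ends of each partner. C7 is the carbon of the diazo partner and carries two hydrogens, N6 is its terminal nitrogen, and N4 sits between them. C9 is the alkyne end that carries a hydrogen, and C8 carries the methylene group that leads to the pyridine ring. That pyridine ring is drawn the same on both sides. In the product, C7, C8, C9, N6 and N4 are closed into a five-membered ring.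

As drawn, from left to right, this step is a 1,3-dipolar cycloaddition of a diazo compound to an alkyne.

The calculation located the saddle point of this step and the minima on both sides at B3LYP-D3(BJ)/def2-SVP. At that saddle point the reacting atoms form a ring of five atoms. Every other level here is a single point on those geometries. Anyone weighing this step has plain questions. How high is the barrier at the level of the geometry? What do the other levels give for this saddle point? How far apart are those numbers?

Energies are given in electronic energy at B3LYP-D3(BJ)/def2-SVP in the gas phase and a barrier is counted from the separated molecules, unless something else is named. Start with the level of the geometry: the step has a 13.4 kcal/mol barrier above the separated molecules, in electronic energy at B3LYP-D3(BJ)/def2-SVP in the gas phase. Next in line, the step comes out with a 15.0 kcal/mol barrier above the separated molecules, in electronic energy at PBE0-D3(BJ)/def2-TZVP//B3LYP-D3(BJ)/def2-SVP in the gas phase. Last in line, it comes out with a 17.7 kcal/mol barrier above the separated molecules, in electronic energy at ωB97M-V/def2-TZVP//B3LYP-D3(BJ)/def2-SVP in the gas phase.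

Now the balance between the two sides of the equation, again one level after another. The step starts from a -55.4 kcal/mol reaction energy between the separate, relaxed molecules of the two sides, in electronic energy at B3LYP-D3(BJ)/def2-SVP in the gas phase. Next stands a -60.6 kcal/mol reaction energy between the separate, relaxed molecules of the two sides, in electronic energy at PBE0-D3(BJ)/def2-TZVP//B3LYP-D3(BJ)/def2-SVP in the gas phase. The last entry is a -56.6 kcal/mol reaction energy between the separate, relaxed molecules of the two sides, in electronic energy at ωB97M-V/def2-TZVP//B3LYP-D3(BJ)/def2-SVP in the gas phase.

What separates each barrier from the one at the level of the geometry? Taking the levels in the same order, going from B3LYP-D3(BJ)/def2-SVP to PBE0-D3(BJ)/def2-TZVP//B3LYP-D3(BJ)/def2-SVP, in electronic energy in the gas phase, raises the barrier, counted from the separated molecules, by 1.6 kcal/mol. For the remaining level, going from B3LYP-D3(BJ)/def2-SVP to ωB97M-V/def2-TZVP//B3LYP-D3(BJ)/def2-SVP, in electronic energy in the gas phase, raises the barrier, counted from the separated molecules, by 4.3 kcal/mol.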